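`COC(OC)[C:8]1=[CH:9][CH2:4][CH:6]=[CH:5][CH2:7]1`

H4-H7 has to form, and H4-C4 and C7-H7 have to break; all three stand in this labelled reaction: `COC(OC)[C:8]1=[CH:9][CH2:4][CH:6]=[CH:5][CH2:7]1>>COC(OC)[c:8]1[cH:9][cH:4][cH:6][cH:5][cH:7]1.[H][H]`. As drawn, from left to right, this step is a loss of dihydrogen from a cyclohexa-1,4-diene to an arene. The reactant `COC(OC)[C:8]1=[CH:9][CH2:4][CH:6]=[CH:5][CH2:7]1` is built on a six-membered ring of carbon atoms. C8 bears the dimethoxymethyl group, a carbon with two methoxy groups and one hydrogen, and C8 stands in a double bond to C9. C9 bears one hydrogen and is bonded to C4. C4 is a ring methylene carbon, with H4 and one further hydrogen. C4 is bonded to C6, and C6 stands in the second double bond, to C5; each of these two carbons bears one hydrogen. C5 is bonded to C7, the second ring methylene carbon, with H7 and one further hydrogen, and C7 is bonded to C8. Two ring atoms separate C4 from C7 on each side of the ring: C9 and C8 on one side, C6 and C5 on the other.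

Two carbon-hydrogen bonds break: H4-C4 at one methylene carbon and C7-H7 at the other. One bond forms, H4-H7, between the two hydrogens that leave the ring, and it is the bond of the second product, dihydrogen, `[H][H]`. Four ring bonds that are single in the reactant, C4-C9, C4-C6, C8-C7 and C7-C5, gain double-bond character. C9-C8 and C5-C6 are the two double bonds as drawn, and in the product they no longer stand apart from the other ring bonds. No bond of the dimethoxymethyl group stands among those that change, and every ring atom keeps its two ring neighbours. What is new in `COC(OC)[c:8]1[cH:9][cH:4][cH:6][cH:5][cH:7]1` is the benzene ring: C9, C4, C6, C5 and C7 each bear one hydrogen, and C8 bears the dimethoxymethyl group.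

Both barriers count from the reactant at its lowest located minimum, at B3LYP-D3(BJ)/def2-SVP, with geometries and harmonic frequencies of that level, as an ideal gas at 298.15 K and 1 atm; in this class one molecule passes through the saddle point. The Gibbs free energy of activation is the electronic barrier plus the changes in zero-point energy and thermal enthalpy, plus the entropy term, which is minus the temperature times the change in entropy. 46.5 kcal/mol in electronic energy, 42.5 kcal/mol in free energy: a correction of -4.0 kcal/mol. Over 74 counted reactions of the class: a median of -4.0 kcal/mol, -4.3 kcal/mol to -3.5 kcal/mol for four in five; here it lies inside that range. For a further reaction of the class: its electronic barrier less 4.0 kcal/mol, margin 0.5 kcal/mol: enough in at least four of five counted reactions. 46.5 kcal/mol less 4.0 kcal/mol leaves 42.5 kcal/mol; computed: 42.5 kcal/mol; the gap, 0.0 kcal/mol, lies inside the margin.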